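Which groups sit at the reacting atoms, and on which molecules? The step as drawn is `COC(=O)C[N:9]=[C:8]=[N:6]C.C[C:4](=[O:2])[OH:3]>>COC(=O)C[NH:9]/[C:8](=[N:6]/C)[O:2][C:4](C)=[O:3]`.

The left side holds two molecules. One is the carbodiimide `C[N:6]=[C:8]=[N:9]CC(=O)OC`: N9 carries a methylene group that links it to a methyl ester group, N6 carries a methyl group, and C8 is the carbon doubly bonded to both nitrogens. The other is the carboxylic acid `C[C:4](=[O:2])[OH:3]`: C4 carries a methyl group, O2 is its carbonyl oxygen, and O3 is its hydroxyl oxygen, bearing H3. The right side holds one molecule, `C/N=C(/NCC(=O)OC)OC(C)=O`, with no formal charge on any atom, as on the left.

As drawn, from left to right, this step is an addition of a carboxylic acid to a carbodiimide over a ring of six, giving the O-acylisourea.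

Which bonds are new on the product side, and which are gone? Two bonds form, N9-H3 and C8-O2, and one breaks, O3-H3.

What becomes of the double bonds at these atoms? N9-C8 drops to a single bond. O2-C4 drops to a single bond, and C4-O3 rises to a double bond.

What does each of these atoms stand as on the right? O2 bridges C4 and C8, and O3 is the carbonyl oxygen on C4. N9 bears the former H3 beside its methylene group.

A reaction energy here is the product side's energy less the reactant side's, taken between the separate, relaxed molecules of the two sides; in this class two molecules become one; everything here is at B3LYP-D3(BJ)/def2-SVP in the gas phase, the geometries and harmonic frequencies too.

This step has an electronic reaction energy of -21.0 kcal/mol; with zero-point energy it stands at -18.3 kcal/mol: a correction of +2.7 kcal/mol.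

Every vibration keeps some energy even at absolute zero, its zero-point energy; two molecules end as one, so free motion has turned into further vibrations, and the product side holds more zero-point energy.

For the 22,029 computed steps of whatever class in which two molecules become one, the largest with 28 non-hydrogen atoms, the corrections have their median at +4.5 kcal/mol; +3.4 kcal/mol to +5.6 kcal/mol holds four in five; for a similar step of a class not counted here: add 4.5 kcal/mol to its electronic reaction energy; margin 1.1 kcal/mol. That margin comes from the classes counted, most of them cycloadditions, and holds less often outside them.

Within the class, over 49 counted steps, the correction has its median at +2.6 kcal/mol; +2.4 kcal/mol to +2.9 kcal/mol holds four of five; this step's own correction lies inside that range.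

The class's rule gives a further step's reaction energy with zero-point energy as its electronic reaction energy plus 2.6 kcal/mol, give or take 0.3 kcal/mol (how far that range reaches from its median); both margins are on the correction between the two kinds of energy, neither on the level's own error.

For this step the coarser estimate is -16.5 kcal/mol, the computed value -18.3 kcal/mol: 1.8 kcal/mol away, outside the coarser rule's margin of 1.1 kcal/mol.

Worked with the class's median, -21.0 kcal/mol plus 2.6 kcal/mol comes to -18.4 kcal/mol, 0.1 kcal/mol from the computed -18.3 kcal/mol, inside the class's margin of 0.3 kcal/mol; on this step the class's rule is the closer of the two.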